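`Cl[C:9]1=[C:3](Br)[O:4][C:2](=[O:7])[C:10]1=[O:1]>>[O+:7]#[C-:2].Cl[C:9]([C:3](Br)=[O:4])=[C:10]=[O:1]`

`CC(=O)c1ccc([C:3]2=[C:9](Cl)[C:10](=[O:1])[C:2](=[O:7])[O:4]2)cc1>>CC(=O)c1ccc([C:3]([C:9](Cl)=[C:10]=[O:1])=[O:4])cc1.[C-:2]#[O+:7]`

The two reactions drawn here belong to one class: read from left to right, each is a loss of carbon monoxide from a furan-2,3-dione to an alpha-oxoketene.

The two structures differ at one position: C3 carries a bromine atom in the bromo member and a 4-acetylphenyl group in the 4-acetylphenyl member. Each reactant is a five-membered cyclic ester. Its ring runs from O4 to C2, which bears the carbonyl oxygen O7, on to C10, which bears the carbonyl oxygen O1, then to C9, which bears a chlorine atom, and to C3, which is double-bonded to C9 and single-bonded to O4. In both members two bonds break, O4-C2 and C2-C10, and C2 departs with O7. C2-O7 becomes the triple bond of carbon monoxide. In the remaining chain, O4-C3 rises to a double bond, C9-C3 drops to a single bond, and C10-C9 rises to a double bond. The varied group therefore sits on a reacting atom: C3 neither gains nor loses a neighbour, but both of its bonds within the ring change order, and it stands next to O4, an end of the breaking O4-C2 bond. In the 4-acetylphenyl member, a benzene ring is bonded to C3 and the acetyl group stands on the ring carbon opposite that bond. The open-chain product carries a ketene unit made up of C9, C10 and O1, with chlorine on C9. Its C3 is a carbonyl carbon bearing O4: an acyl bromide in the bromo member and an aryl ketone in the 4-acetylphenyl member. Carbon monoxide is the second product of each reaction.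

No structure is optimised anew for either level: the geometries are those of B3LYP-D3(BJ)/def2-SVP; every barrier below is an electronic energy in the gas phase; which barrier is the lower is said only for gaps over 1.0 kcal/mol; both members' barriers are counted from the reactant at its lowest located minimum. The bromo member's barrier stands at 21.7 kcal/mol and the 4-acetylphenyl member's at 35.0 kcal/mol at B3LYP-D3(BJ)/def2-SVP, a gap of 13.3 kcal/mol with the bromo member as the lower. At ωB97M-V/def2-TZVP, the bromo member has a barrier of 22.6 kcal/mol and the 4-acetylphenyl member one of 32.6 kcal/mol; between the two lies a gap of 10.0 kcal/mol, the bromo member being the lower. Between B3LYP-D3(BJ)/def2-SVP and ωB97M-V/def2-TZVP the two barriers move by +0.9 kcal/mol (the bromo member) and -2.4 kcal/mol (the 4-acetylphenyl member); the 4-acetylphenyl member's barrier less the bromo member's makes a gap of +13.3 kcal/mol before the change and of +10.0 kcal/mol after, a move of 3.3 kcal/mol. Taking the counted pairs of the class together, 391 pairs of 284 reactions, barriers move by 0.7 kcal/mol in the median, gaps by 0.5 kcal/mol, each taken without its sign; in eight of ten pairs the gap moves by 1.9 kcal/mol at most; taken over the 226 pairs whose gap is called at B3LYP-D3(BJ)/def2-SVP: the same order at ωB97M-V/def2-TZVP in 198, the other order in 2, too close to call in 26; this pair is among those counted. Where a further pair of the class comes in, the gap at ωB97M-V/def2-TZVP is usually found within 1.9 kcal/mol of the gap at B3LYP-D3(BJ)/def2-SVP; against a gap's 0.5 kcal/mol, a barrier's own median move is 0.7 kcal/mol: more, but not twice as much; these numbers leave aside how near either level comes to the truth. This pair's own move of the gap, 3.3 kcal/mol, lies beyond the 1.9 kcal/mol that covers eight cases of ten; and the order stands: the lower barrier is the bromo member's at B3LYP-D3(BJ)/def2-SVP and at ωB97M-V/def2-TZVP.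

How often such an estimate holds was counted on some computed cases of the class; for further cases it may hold less often.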